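`[F:1][C:6][F:9].CC(C)(c1ccccc1)[C:4]#[CH:5]`

You ask: how high is the barrier of this step, and how far does the number differ from one level of theory to another?

Two bonds have to be made, C6-C5 and C6-C4, and none has to be broken, in this reaction: `[F:1][C:6][F:9].CC(C)(c1ccccc1)[C:4]#[CH:5]>>CC(C)(c1ccccc1)[C:4]1=[CH:5][C@@:6]1([F:1])[F:9]`. Look at the left side first. C6 has just two neighbours, F1 and F9, and carries no hydrogen. On the other molecule, C5 carries a hydrogen, and C4 carries a carbon that bears two methyl groups and a phenyl ring. C5-C4 is drawn triple on the left and double on the right. C6 ends up bonded to both C4 and C5, so a three-membered ring closes, with C4, C5 and C6 as its ring atoms. As drawn, from left to right, this step is an addition of a singlet carbene to an alkyne (a cyclopropene forms).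

Your question needs a careful frame. The saddle point of this step and the minima on both sides were optimised at B3LYP-D3(BJ)/def2-SVP. Every other level below is a single point on those geometries. That leaves three questions. What barrier does each level give for this one saddle point? What reaction energy does each give for the two sides? And how far does each barrier stand from the one at the geometry's own level?

The setting, unless another is named: electronic energy, B3LYP-D3(BJ)/def2-SVP, the gas phase, with a barrier measured from the separated molecules. We start where the geometry was found, with a 5.7 kcal/mol barrier above the separated molecules, in electronic energy at B3LYP-D3(BJ)/def2-SVP in the gas phase. Now take the single points by name, one functional after the other and, under the first name, one basis set after the other. The first single point brings a 7.5 kcal/mol barrier above the separated molecules, in electronic energy at M06-2X/6-31G(d)//B3LYP-D3(BJ)/def2-SVP in the gas phase. Keeping that name and taking the other basis set brings a 10.3 kcal/mol barrier above the separated molecules, in electronic energy at M06-2X/def2-TZVP//B3LYP-D3(BJ)/def2-SVP in the gas phase. The last single point, under the other functional's name, brings a 9.4 kcal/mol barrier above the separated molecules, in electronic energy at ωB97X-D/def2-SVP//B3LYP-D3(BJ)/def2-SVP in the gas phase.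

Now the two sides of the step, in the same order of levels. The calculation starts with a reaction energy of -58.6 kcal/mol between the separate, relaxed molecules of the two sides, in electronic energy at B3LYP-D3(BJ)/def2-SVP in the gas phase. The first single point brings a reaction energy of -59.1 kcal/mol between the separate, relaxed molecules of the two sides, in electronic energy at M06-2X/6-31G(d)//B3LYP-D3(BJ)/def2-SVP in the gas phase. Next stands a reaction energy of -54.4 kcal/mol between the separate, relaxed molecules of the two sides, in electronic energy at M06-2X/def2-TZVP//B3LYP-D3(BJ)/def2-SVP in the gas phase. The last one brings a reaction energy of -61.5 kcal/mol between the separate, relaxed molecules of the two sides, in electronic energy at ωB97X-D/def2-SVP//B3LYP-D3(BJ)/def2-SVP in the gas phase.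

That leaves your second question, how far each barrier stands from the one at the geometry's own level, again level by level. From B3LYP-D3(BJ)/def2-SVP to M06-2X/6-31G(d)//B3LYP-D3(BJ)/def2-SVP the barrier, counted from the separated molecules, rises by 1.8 kcal/mol; both barriers are in electronic energy in the gas phase. Next, from B3LYP-D3(BJ)/def2-SVP to M06-2X/def2-TZVP//B3LYP-D3(BJ)/def2-SVP the barrier, counted from the separated molecules, rises by 4.6 kcal/mol; both barriers are in electronic energy in the gas phase. Finally, from B3LYP-D3(BJ)/def2-SVP to ωB97X-D/def2-SVP//B3LYP-D3(BJ)/def2-SVP the barrier, counted from the separated molecules, rises by 3.7 kcal/mol; both barriers are in electronic energy in the gas phase.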